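We start with what sits around the reacting atoms. In `COC(=O)[c:2]1[n:1][cH:7][cH:4][n:8][n:5]1` the ring is six-membered. The ester group sits on C2, and C2 has the ring nitrogens N1 and N5 beside it. C4 carries only a hydrogen, with C7 and N8 as its neighbours. In `CC[C:10](C)=[CH2:9]` the methylene end C9 carries two hydrogens, while C10 holds a methyl group and an ethyl group. The whole step as drawn is `COC(=O)[c:2]1[n:1][cH:7][cH:4][n:8][n:5]1.CC[C:10](C)=[CH2:9]>>CC[C@:10]1(C)[C@H:4]2[CH:7]=[N:1][C@:2](C(=O)OC)([N:5]=[N:8]2)[CH2:9]1`.

The step drawn here, read from left to right, is a Diels-Alder reaction of an azine with an alkene.

We read the changes off the drawing. Two bonds form, C2-C9 and C4-C10, so C9 and C10 become a two-carbon bridge between C2 and C4. C9-C10 drops to a single bond. C2-N5, C2-N1, N8-C4 and C7-C4 each drop to a single bond, and N5-N8 and N1-C7 each rise to a double bond.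

The forecaster reasoned that C2 would be the most electrophilic site of the ring. It thought C9 would be the most nucleophilic end of the alkene. It expected the contact between C2 and C9 to come early. C4-C10 should develop later, with C10 shielded by its methyl and ethyl groups and C4 the less activated ring carbon. The forecaster pictured one transition state and no intermediate. That transition state was expected to lie roughly midway along the path. The forecaster reasoned that the ester group would help with the barrier and that the shielded C10 would work against it.

Now we trace the path itself. The level is B3LYP-D3(BJ)/def2-SVP in the gas phase and the energies are given in electronic energy, unless something else is named; a barrier is counted from the complex of the two partners. By bond order is meant the Wiberg bond order in the IAO basis.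

Take C2-C9 and C4-C10 on the climb: 3% into the stretch of the path in which the bonds change, the electronic energy at B3LYP-D3(BJ)/def2-SVP in the gas phase stands at 9.6 kcal/mol above the complex of the two partners; C2-C9 is 2.59 Å long (bond order 0.06), C4-C10 is 2.73 Å long (0.04).

We stay with C2-C9 and C4-C10: 51% into that stretch the energy stands at 22.1 kcal/mol; C2-C9 is 2.13 Å long (bond order 0.37), C4-C10 is 2.22 Å long (0.32).

The point at 51% of that stretch is not the path's end: its energy stands 28.4 kcal/mol above the minimum at the product end of the path.

The calculation finds a -6.3 kcal/mol reaction energy in electronic energy between the minima at the two ends of the path at B3LYP-D3(BJ)/def2-SVP in the gas phase.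

Where does the transition state lie? The transition state lies at 55% of the stretch of the path in which the bonds change.

The blind forecast that the transition state would be central holds: judged by how far the bond changes have come, the transition state is central.

How high is that saddle point? The calculation gives a barrier of 22.3 kcal/mol in electronic energy above the complex of the two partners at B3LYP-D3(BJ)/def2-SVP in the gas phase, and beside it stands a barrier of 24.0 kcal/mol in electronic energy above the complex of the two partners at ωB97M-V/def2-TZVP//B3LYP-D3(BJ)/def2-SVP in the gas phase.

On the height of the saddle point, the blind forecast of 24.0 kcal/mol for the barrier in electronic energy above the complex of the two partners at B3LYP-D3(BJ)/def2-SVP in the gas phase was 1.7 kcal/mol too high, which counts as a hit.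

In what sequence do C2-C9 and C4-C10 change? C2-C9 is half changed at 58% of the stretch of the path in which the bonds change, and C4-C10 is half changed at 62% of that stretch.

On their sequence: the blind forecast that C2-C9 would change before C4-C10 along the path stays open: the calculation does not settle it.

The forecast that the path would run in one stage holds: along the path the bonds change in one stage. This step's reaction energy is better taken from ωB97M-V/def2-TZVP, which on the same geometries gives -12.9 kcal/mol.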